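Same on both sides of the step: every bond, every ring and every substituent, with start and end drawn alike. All the action sits in the rotation about a single bond between aromatic rings, and these notes follow that bond in a pair of examples, `Fc1cc2c(cc1F)[n:6][c:9](-[c:4]1[cH:1]ncc[c:8]1[CH3:7])[n:2]2C1C[CH2:3]1` (molecule A) and `CN(C)c1c[c:15]([CH3:19])[c:12](-[c:10]2[c:13]([O:11]C)ccc(C3=Nc4c(C(C)(C)C)nn(CCO)c4C(=O)NC3)[cH:14]2)[cH:16]n1` (molecule B). The calculation used OrbMol v2, a neural network potential. Before any energy, I read the drawings. Molecule A joins a pyridine ring to the azole ring of a benzimidazole, whose benzene ring holds a pair of fluorines and whose nitrogen N2 carries a cyclopropyl group. Molecule B joins a pyridine ring with a dimethylamino group to a benzene ring, and the carbon next to C14 leads on to a pyrazole fused with a diazepine ring. Each shows the passage of two joined aromatic rings through one plane. Now for the neighbours of each axis, where the passing happens. Next to the axis of molecule A, C1 bears a hydrogen, C8 bears a methyl group, N6 is bare and N2 bears a branched alkyl carbon. Next to the axis of molecule B, C13 bears a methoxy group, C14 bears a hydrogen, C15 bears a methyl group and C16 bears a hydrogen. Set side by side, the pyridine half shows the same pattern in both drawings, a methyl flank and a hydrogen flank. The difference lies across the axis: molecule A offers a pair of ring nitrogens, molecule B a pair of ring carbons. One saddle point was located for each molecule, and no further one was sought. Taking molecule A first, the pairing of edges comes straight from the drawing. In the flat form of molecule A C8 lines up with N6, and C1 with N2. The measure is electronic energy in the gas phase, the zero the starting form. The step costs a climb of 6.7 kcal/mol to the saddle point for molecule A. Each barrier comes from one starting conformer only. The end of molecule A lies 1.1 kcal/mol above the start, which leaves a barrier of 5.6 kcal/mol for the way back of molecule A. The twist of one ring against the other of molecule A moves from about 50° through 14° at the top of the barrier to about 60°. The torsion C8-C4-C9-N2 of molecule A measures 163° at the top of the barrier. Next, the contacts on each edge. Where C8 of molecule A passes N6, H7···N6 closes to 2.49 Å at the top of the barrier. On the edge where C1 of molecule A faces N2, the closest contact at the top of the barrier is H1···C3 at 2.26 Å. The ring-to-ring geometry gets its own line in my notes. At the top of the barrier the angle C1-C4-C9 of molecule A comes to 122°; it is 120° in the starting form and 118° in the final form. C4-C9 of molecule A goes from 1.47 Å in the starting form to 1.48 Å at the top of the barrier and to 1.48 Å in the final form. On to the second drawing, with the same order of reading. In the flat form of molecule B C13 lines up with C16, and C14 with C15. The calculation gives a 12.5 kcal/mol barrier for molecule B. 0.3 kcal/mol parts the two ends of molecule B, which count as level. At the top of the barrier the twist about C10-C12 of molecule B comes to 0°; it is about 70° in the starting form and about 65° in the final form. The torsion C13-C10-C12-C15 of molecule B is 180° at the top of the barrier. Again, the contacts come edge by edge. Where C13 of molecule B passes C16, O11···H16 closes to 1.94 Å at the top of the barrier. At the top of the barrier, where C14 of molecule B meets C15, H14···H19 is down to 1.90 Å. The angle C10-C12-C16 of molecule B keeps the value 120° from start to end. C10-C12 of molecule B is 1.49 Å in the starting form, 1.51 Å at the top of the barrier and 1.49 Å in the final form. Which of the pair pays the steeper toll? Molecule B has the higher barrier, 5.8 kcal/mol above that of molecule A. Before reading that gap as a story about the flanks alone, I go back to the full drawings and look at the whole of each ring system. More than the nearest groups differs from molecule to molecule. One bookkeeping line finishes these notes. The potential mimics ωB97M-V/def2-TZVPD.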